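Two bonds have to be made in `CC(C)(C)[CH:5]=[N+:8]=[N-:7].c1cc([C:6]#[CH:1])co1>>CC(C)(C)[C@H:5]1[N:8]=[N:7][CH:1]=[C:6]1c1ccoc1`: C5-C6 and N7-C1. C5-N8 drops to a single bond and C6-C1 drops to a double bond, while N8 and N7 stay joined. C5 carries the tert-butyl group and C6 carries the furan ring, and the five atoms C5, N8, N7, C1 and C6 close into one ring. The step drawn here, read from left to right, is a 1,3-dipolar cycloaddition of a diazo compound to an alkyne.

How high is the saddle point that lies between these two ends? Here the level is ωB97M-V/def2-TZVP//B3LYP-D3(BJ)/def2-SVP in the gas phase, energies are told in electronic energy and a barrier is measured from the separated molecules, save where something else is named. The calculation gives a barrier of 15.3 kcal/mol in electronic energy above the separated molecules at ωB97M-V/def2-TZVP//B3LYP-D3(BJ)/def2-SVP in the gas phase.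

Does that figure stay put once the nuclear motions are counted? The saddle point then stands at a barrier of 16.2 kcal/mol in electronic energy with zero-point energy above the separated molecules at ωB97M-V/def2-TZVP//B3LYP-D3(BJ)/def2-SVP in the gas phase.

What does the enthalpy say? The enthalpy of activation is the heat content of the saddle point, thermal motion included, minus that of the separated molecules at the same temperature. For this step the answer is a barrier of 15.8 kcal/mol in enthalpy above the separated molecules at ωB97M-V/def2-TZVP//B3LYP-D3(BJ)/def2-SVP in the gas phase.

And with free energy? The step has a barrier of 29.2 kcal/mol in free energy (harmonic, 1 atm) above the separated molecules at ωB97M-V/def2-TZVP//B3LYP-D3(BJ)/def2-SVP in the gas phase. The low modes can be handled another way, which brings a barrier of 30.0 kcal/mol in free energy (low modes after Grimme, 1 atm) above the separated molecules at ωB97M-V/def2-TZVP//B3LYP-D3(BJ)/def2-SVP in the gas phase. The standard state is the remaining choice. Harmonic modes at that other standard state give a barrier of 27.3 kcal/mol in free energy (harmonic, 1 M) above the separated molecules at ωB97M-V/def2-TZVP//B3LYP-D3(BJ)/def2-SVP in the gas phase. The low-mode treatment there yields a barrier of 28.1 kcal/mol in free energy (low modes after Grimme, 1 M) above the separated molecules at ωB97M-V/def2-TZVP//B3LYP-D3(BJ)/def2-SVP in the gas phase.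

Which numbers appear when the geometries stay as they are and only the method for the energy changes? With the saddle point and the minima on both sides kept as optimised at B3LYP-D3(BJ)/def2-SVP, the barrier in electronic energy above the separated molecules in the gas phase comes to 12.1 kcal/mol at B3LYP-D3(BJ)/def2-SVP, 10.3 kcal/mol at B3LYP-D3(BJ)/6-31G(d), 11.5 kcal/mol at PBE0-D3(BJ)/def2-SVP, 15.2 kcal/mol at ωB97X-D/6-311+G(d,p) and 15.3 kcal/mol at ωB97M-V/def2-TZVP. Each of these can be read against the level of the geometries themselves. Going from B3LYP-D3(BJ)/def2-SVP to B3LYP-D3(BJ)/6-31G(d)//B3LYP-D3(BJ)/def2-SVP, in electronic energy in the gas phase, lowers the barrier, counted from the separated molecules, by 1.8 kcal/mol. In the same way, going from B3LYP-D3(BJ)/def2-SVP to PBE0-D3(BJ)/def2-SVP//B3LYP-D3(BJ)/def2-SVP, in electronic energy in the gas phase, moves the barrier, counted from the separated molecules, by 0.6 kcal/mol: the two values count as about the same. Likewise, going from B3LYP-D3(BJ)/def2-SVP to ωB97X-D/6-311+G(d,p)//B3LYP-D3(BJ)/def2-SVP, in electronic energy in the gas phase, raises the barrier, counted from the separated molecules, by 3.1 kcal/mol.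

And what does a surrounding continuum do to the barrier? Going from the gas phase to a conductor-like polarizable continuum model of acetonitrile at B3LYP-D3(BJ)/def2-SVP, in electronic energy, raises the barrier, counted from the separated molecules, by 1.4 kcal/mol. Next, going from the gas phase to the SMD (solvation model based on density) continuum model of acetonitrile at B3LYP-D3(BJ)/def2-SVP, in electronic energy, raises the barrier, counted from the separated molecules, by 1.1 kcal/mol. The other solvent comes then: going from the gas phase to a conductor-like polarizable continuum model of toluene at B3LYP-D3(BJ)/def2-SVP, in electronic energy, moves the barrier, counted from the separated molecules, by 0.8 kcal/mol: the two values count as about the same. Finally, going from the gas phase to the SMD (solvation model based on density) continuum model of toluene at B3LYP-D3(BJ)/def2-SVP, in electronic energy, moves the barrier, counted from the separated molecules, by 1.0 kcal/mol: the two values count as about the same.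

Where does the step lead? The path ends with a reaction energy that comes to -50.5 kcal/mol in electronic energy between the minima at the two ends of the path at B3LYP-D3(BJ)/def2-SVP in the gas phase. The step has a reaction energy that comes to -53.2 kcal/mol in electronic energy between the minima at the two ends of the path at ωB97M-V/def2-TZVP//B3LYP-D3(BJ)/def2-SVP in the gas phase.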